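The forecaster thought at once of the two termini of a conjugated chain. The reaction as drawn is `C/[N:1]=[C:5](C)\[C:8](N)=[C:2](/C)N>>C[N:1]1[C:5](C)=[C:8](N)[C:2]1(C)N`. In the open chain N1 is double-bonded to C5, C5 is joined by a single bond to C8, and C8 is double-bonded to C2. N1 bears a methyl group, C5 a methyl group, C8 an amino group, and C2 both a methyl group and an amino group. C2-N1 forms, C8-C2 drops to a single bond, C8-C5 rises to a double bond and C5-N1 drops to a single bond, so a ring of four atoms closes.

The forecaster reasoned that the step would be a four-electron electrocyclic ring closure of a nitrogen analogue of a diene. It reasoned that the termini would rotate in a twisted conrotatory motion to bring their p orbitals end to end. It expected the framework of four atoms to be under stress at the saddle point, and it expected the closed ring to be costly as well. The forecaster concluded that such a closure should be uphill and should pass through a transition state resembling the ring and not the open chain. The amino group on C2 was thought to lower the barrier somewhat against an unsubstituted chain. The methyl groups on C5 and C2 were thought to raise the energy of the ring and to keep the transition state late. The forecaster judged that these influences would leave the position late and would fix a definite barrier and a definite C2-N1 distance.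

What, then, does the calculation describe? The optimised structure has a single imaginary frequency of 319i cm-1, and the path has a single stage. How high is the climb? The level is ωB97M-V/def2-TZVP//B3LYP-D3(BJ)/def2-SVP in the gas phase and the energies are given in electronic energy, unless something else is named; a barrier is counted from the minimum at the reactant end of the path. On the height of the climb, keeping the structures of the saddle point and of the minima on both sides as B3LYP-D3(BJ)/def2-SVP gave them, the barrier in electronic energy above the minimum at the reactant end of the path in the gas phase is 42.0 kcal/mol at B3LYP-D3(BJ)/def2-SVP, 46.6 kcal/mol at M06-2X/def2-TZVP and 44.8 kcal/mol at ωB97M-V/def2-TZVP. The blind forecast of 38.0 kcal/mol for the barrier in electronic energy above the minimum at the reactant end of the path at ωB97M-V/def2-TZVP//B3LYP-D3(BJ)/def2-SVP in the gas phase lies 6.8 kcal/mol under the calculated value. For the overall change the calculation arrives at a reaction energy of 14.7 kcal/mol in electronic energy between the minima at the two ends of the path at ωB97M-V/def2-TZVP//B3LYP-D3(BJ)/def2-SVP in the gas phase.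

Attention now goes to the new bond between the termini. The optimised geometry places C2-N1 at 2.24 Å at the transition state. The forecast of 2.05 Å for C2-N1 is 0.19 Å shorter than the calculated value. The path then reaches C2-N1 at 1.54 Å at the product end of the path.

Electronic structure comes next, and by bond order is meant the Wiberg bond order in the IAO basis, by charge the IAO charge, at B3LYP-D3(BJ)/def2-SVP. At the nitrogen terminus the calculation assigns N1 with a charge of -0.30 e at the reactant end of the path and N1 with a charge of -0.41 e at the transition state. At the carbon terminus it assigns C2 with a charge of 0.14 e at the reactant end of the path and C2 with a charge of 0.19 e at the transition state. Around the four reacting atoms the computed structure carries a C2-N1 bond order of 0.38 and a C8-C2 bond order of 1.12. Alongside these stand a C8-C5 bond order of 1.54 and a C5-N1 bond order of 1.25. C2-N1 stands at 40% of its change in bond order. As for the position of the saddle point along the path, the blind forecast that the transition state would be late does not hold: the saddle point is central.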